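The question: for the step `C1N(CC[N:7](C1)Cc1ccc([N+](=O)[O-])o1)c1ccc(C)cc1.C(=C)[CH2:1][Br:4]>>c1cc(oc1[N+]([O-])=O)C[N+:7]1([CH2:1]C=C)CCN(CC1)c1ccc(cc1)C.[Br-:4]`, how long are the reacting bonds at the transition state, and what is the barrier? C1 is a methylene carbon that bears Br4 and a vinyl group. N7 is a ring nitrogen of the piperazine in the substrate; it carries two ring methylene groups and a third methylene group that links it to a furan ring with a nitro group. The other ring nitrogen bears the tolyl ring. N7-C1 forms and C1-Br4 breaks. In the product N7 carries a formal positive charge and Br4 stands alone as bromide. What happens here is a halide displacement at carbon by a tertiary amine.

From the structures, the forecaster reasoned that separating charge would be costly with nothing around the partners to stabilise the dipole. Spreading the positive charge over a large polarisable molecule should help. The vinyl group next to C1 should ease the barrier, and the nitrofuran should weaken N7 as a nucleophile. Attraction between the partners was thought to trim the apparent barrier. The forecaster pictured C1-Br4 greatly stretched and N7-C1 fairly short at the transition state.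

The optimised structures on the two sides have C1-Br4 at 1.96 Å at the path's reactant end and N7-C1 measuring 1.52 Å at the path's end. The saddle point in the calculation has lengths of 1.94 Å for N7-C1 and 2.60 Å for C1-Br4 at the transition state. For the forming bond, the guess of 2.05 Å for N7-C1 ended up 0.11 Å too long. The forecast of 2.48 Å for C1-Br4 proved 0.12 Å too short. The three reacting atoms show N7-C1-Br4 at 163° in the transition structure.

How far has each bond changed? Bond orders (Wiberg) and charges are from GFN2-xTB. The saddle point carries a bond order of 0.40 for N7-C1 in the transition structure and a bond order of 0.40 for C1-Br4. Which partner gives electrons? The substrate has given up charge at the transition state, and the allyl bromide has taken up charge at the transition state.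

How large is the barrier? The source of the energies and coordinates is OrbMol v2 (a neural network potential). Barriers count from the separated molecules, in gas-phase electronic energy, save where noted. The step faces a 23.9 kcal/mol barrier. The blind forecast of 16.0 kcal/mol for the barrier lay 7.9 kcal/mol too low. The path started from one starting conformer. The potential was trained to match ωB97M-V with def2-TZVPD.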